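The reactant `C1[C@@H:1]2[N:4]=[CH:6][O:3][C@H:2]12` is a bicycle in which a five-membered ring and a three-membered ring share one edge. The five-membered ring holds C1, N4, C6, O3 and C2; N4 is drawn with a double bond to C6, and C6 bears one hydrogen and is bonded to O3. C1 and C2 are the two fusion carbons, and an unlabelled methylene carbon bridges them to complete the three-membered ring. The product `C([CH:1]=[N+:4]=[CH-:6])[CH:2]=[O:3]` is an open chain. Two ring bonds must go: C2-C1 breaks and O3-C6 breaks. What remains is an aldehyde at C2 and O3, and a cumulated unit of C1, N4 and C6 with a formal positive charge on N4 and a formal negative charge on C6. In the drawn structures C2-O3 rises to a double bond and N4-C1 rises to a double bond. The methylene carbon still links the two ends, and the reacting atoms form a ring of five atoms in the transition state.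

From the structures one would expect the two breaking bonds to behave differently. The forecaster reasoned that C2-C1 would be the weaker of the two, since it belongs to both rings. The forecaster held that O3-C6 should give way only once electron density at C1 could be pushed through N4 toward C6. It reasoned that the path should therefore show two recognisable stages through one saddle point. The forecaster argued that the charged open chain would be much less stable than the bicycle, so the saddle point should resemble the product side. The forecaster thought that opening the three-membered ring should bring the barrier down from what a plain five-membered ring of this kind would need.

Two conventions are needed to follow the path: unless something else is named, an energy here is an electronic energy at B3LYP-D3(BJ)/def2-SVP in the gas phase, and a barrier is counted from the minimum at the reactant end of the path, and by bond order is meant the Wiberg bond order in the IAO basis. The place to look near the reactant end is the shared edge of the two rings and the carbon-oxygen bond at C6: 1% into the stretch of the path in which the bonds change, the electronic energy at B3LYP-D3(BJ)/def2-SVP in the gas phase stands at 5.1 kcal/mol above the minimum at the reactant end of the path; O3-C6 is 1.36 Å long (bond order 1.07), C2-C1 is 1.70 Å long (0.82). The next thing to ask is where along the path each of the two bonds passes the midpoint of its change. The calculation gives that C2-C1 is half changed at 34% of the stretch of the path in which the bonds change, while O3-C6 is half changed at 56% of that stretch. On the sequence, the blind forecast that C2-C1 would change before O3-C6 along the path holds: along the path O3-C6 lags behind C2-C1. On the form of the path, the forecast that the path would run in two stages holds: the path runs in two stages through a single transition state, with no minimum between them.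

Where does the top of the path lie? According to the calculation, the transition state comes at 65% of the stretch of the path in which the bonds change. On its position, the blind forecast that the transition state would be late holds: judged by how far the bond changes have come, the transition state is late. The height at that point comes out of the calculation as a barrier of 39.3 kcal/mol in electronic energy above the minimum at the reactant end of the path at B3LYP-D3(BJ)/def2-SVP in the gas phase. A single-point energy on the same geometries gives a barrier of 49.1 kcal/mol in electronic energy above the minimum at the reactant end of the path at ωB97M-V/def2-TZVP//B3LYP-D3(BJ)/def2-SVP in the gas phase. As for the estimate of the height, the blind forecast of 32.0 kcal/mol for the barrier in electronic energy above the minimum at the reactant end of the path at B3LYP-D3(BJ)/def2-SVP in the gas phase came out 7.3 kcal/mol too low. What remains to inspect is the product end, where the aldehyde and the cumulated unit face each other across the opened ring: 96% into the stretch of the path in which the bonds change, the electronic energy at B3LYP-D3(BJ)/def2-SVP in the gas phase stands at 33.8 kcal/mol above the minimum at the reactant end of the path; O3-C6 is 2.49 Å long (bond order 0.07), C2-C1 is 2.36 Å long (0.07).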